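Groups on the reacting atoms, straight from the drawing `N#Cc1cccc([C:6](=[O:3])[SiH3:5])c1>>N#Cc1cccc([C:6][O:3][SiH3:5])c1`: C6 is the carbonyl carbon, and it carries O3 through a double bond, Si5 through a single bond, and a benzene ring through a single bond to one ring carbon. Si5 bears three hydrogens beside C6, which gives it four single bonds and leaves the silyl group with no carbon substituent of its own. O3 is terminal, and C6 is its one neighbour. The benzene ring is six-membered and has one further substituent, a cyano group, meta to C6. Reactant and product are both neutral as drawn, with no formal charge on any atom.

As drawn, from left to right, this step is a 1,2-shift of silicon from carbon to oxygen in an acylsilane.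

Three atoms take part: C6, O3 and Si5. The silicon has to leave carbon and end up on oxygen, and the drawing names each bond involved. Si5-O3 forms, a connection that is absent in the reactant. Si5-C6 breaks. C6-O3 drops to a single bond. The three hydrogens on silicon and the benzene ring on C6 stay where they are across the arrow, and the cyano group stays on its ring carbon. What is new in the product is the silicon-oxygen link: O3 now bridges C6 and Si5, Si5 bears O3 and its three hydrogens, and C6 is a carbene carbon with two bonds, one to O3 and one to the ring, and no hydrogen.

Counted from the reactant at its lowest located minimum: electronic energies, gas phase, geometries from B3LYP-D3(BJ)/def2-SVP throughout. From M06-2X/def2-TZVP to ωB97M-V/def2-TZVP this step's barrier goes from 29.3 kcal/mol to 29.1 kcal/mol: by -0.2 kcal/mol. Its class, 43 steps computed alike, has a median of -0.2 kcal/mol for that change, with eight of ten from -0.5 kcal/mol to 0.0 kcal/mol: this step lies inside that span. A small median move, -0.2 kcal/mol: what counts on a next step of this class computed alike is the allowance, 0.3 kcal/mol around the barrier at M06-2X/def2-TZVP with the median added: it held in eight of ten or more of these steps. On this step itself 29.3 kcal/mol with the median added gives 29.1 kcal/mol, 0.0 kcal/mol from the 29.1 kcal/mol at ωB97M-V/def2-TZVP: within that allowance; without the median added the miss is 0.2 kcal/mol; this step is itself among the 43 steps counted.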